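The bonds to be made in `Fc1c(F)c(F)c([N:7]=[N+:6]=[N-:3])c(F)c1F.FC(F)(F)[C:4]#[CH:9]>>Fc1c(F)c(F)c(-[n:7]2[n:6][n:3][cH:9][c:4]2C(F)(F)F)c(F)c1F` are N7-C4 and N3-C9, and the drawn structures show no bond that breaks outright. Both reactants keep every atom they bring, so the product is a plain adduct of the azide and the alkyne. The azide is a chain of three nitrogen atoms: N7 carries the pentafluorophenyl ring, N6 stands in the middle with the formal positive charge, and N3 is the terminal atom with the formal negative charge. The alkyne has two carbon atoms joined by a triple bond: C4 carries the trifluoromethyl group and C9 carries the hydrogen atom. Each end of the azide chain takes one alkyne carbon: N7 bonds to C4 and N3 bonds to C9. N7 and C4 are directly bonded in the product, and the aryl ring and the trifluoromethyl group stand on these two neighbouring ring atoms. C9 keeps its hydrogen atom, and N6 stays bonded to both N7 and N3. Two further bonds change without being made or broken. C4-C9 is a triple bond as drawn in the alkyne and a ring bond in the product. N6-N3 is drawn as a double bond in the azide and is a ring bond in the product. The five-membered ring of the product is built from three nitrogen atoms and two carbon atoms, and the pentafluorophenyl ring stays intact as a substituent. The eight fluorine atoms, five on the aryl ring and three in the trifluoromethyl group, take part in none of these changes. How high is the saddle point on the way to this ring?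

Energies are electronic, at B3LYP-D3(BJ)/def2-SVP; the barrier is counted from the complex of the two partners; each number in a solvent rests on single points at the gas-phase geometries and is set against the gas phase; 0.5 kcal/mol or less counts as about the same. For the closure of N7-C4 and N3-C9 the calculation gives a barrier of 17.7 kcal/mol in the gas phase. N7 remains the attachment point of the aryl ring on both sides of the reaction. In the conductor-like model acetonitrile raises the barrier by 0.6 kcal/mol and toluene raises it by 0.4 kcal/mol: the second counts as about the same as in the gas phase. In SMD acetonitrile leaves the barrier unchanged to the tenth of a kcal/mol and toluene lowers it by 0.5 kcal/mol: both count as about the same as in the gas phase. The two continuum models part most for toluene: SMD gives a barrier 0.9 kcal/mol lower than the conductor-like model. N6 stands between N7 and N3 on both sides of the reaction. The charges are IAO charges. The labelled atoms are N7, N6 and N3 of the azide chain and C4 and C9 of the alkyne, and at them N7-C4 and N3-C9 form while N6-N3 and C4-C9 change their bond order. Signs aside, the labelled atoms bear 0.20 e less charge at the transition state than at the reactant end of the path. In every 100 steps computed alike whose labelled atoms bear over 0.10 e less charge, signs aside, at the transition state, acetonitrile in the conductor-like model lowers the barrier in 31, raises it in 33 and leaves it about the same in 36: this step belongs to the 33 with the higher barrier; in SMD acetonitrile leaves this step's barrier about the same.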